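Question: how does the allyl group of `C=CCOc1ccccc1C(N)=O` travel from oxygen to the ring carbon that carries the carboxamide group, where on the path does the transition state lie, and how high is the barrier?

Start with the drawn structures, `NC(=O)[c:11]1[c:10]([O:9][CH2:7][CH:1]=[CH2:2])cc[cH:3][cH:5]1>>NC(=O)[C@:11]1([CH2:2][CH:1]=[CH2:7])[C:10](=[O:9])C=C[CH:3]=[CH:5]1`. In the reactant the ether oxygen O9 sits on ring carbon C10 and holds the allyl chain through the methylene carbon C7, which is joined to C1, and C1 is joined to the terminal carbon C2. The neighbouring ring carbon C11 bears the carboxamide group. In the product `[CH2:7]=[CH:1][CH2:2][C@:11]1(C(N)=O)[CH:5]=[CH:3]C=C[C:10]1=[O:9]` C11 carries both the carboxamide group and the allyl chain, now attached through C2. The bond C11-C2 forms and the bond O9-C7 breaks. C10-O9 rises to a double bond, and C7-C1 rises to a double bond as well. C1-C2 drops to a single bond. The atoms C11, C10, O9, C7, C1 and C2 make up the six-membered ring of the transition state, which has the chair shape. C3 and C5 lie outside that ring.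

From the structures alone, the forecaster reasoned that six atoms in a chair array would move in one continuous motion, so the path should run in a single stage with no intermediate. The forecaster thought the carbon-oxygen bond the weaker and more polarizable of the two. It reasoned that C11 would be reluctant to give up its place in the benzene ring, so the cleavage at oxygen was expected to run ahead of the carbon-carbon bond formation. The forecaster argued that C11 has no hydrogen to give up, so the product could not return to a benzene ring in this step, and the transition state should therefore be late. The forecaster judged that making a quaternary carbon beside the amide would add to the cost, so the barrier should stand somewhat above that of the parent ether.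

Now the path itself. Two conventions come in here: what follows is electronic energy at B3LYP-D3(BJ)/def2-SVP in the gas phase wherever nothing else is named, with each barrier counted from the minimum at the reactant end of the path, and the charges are IAO charges and the bond orders are of Wiberg's kind, in the IAO basis. On the way up, the thing to look at is the pair of bonds at the two ends of the allyl chain: 24% into the stretch of the path in which the bonds change, the electronic energy at B3LYP-D3(BJ)/def2-SVP in the gas phase stands at 21.3 kcal/mol above the minimum at the reactant end of the path; C11-C2 is 2.53 Å long (bond order 0.10), O9-C7 is 1.85 Å long (0.60). The next place to look at the same pair is the top of the profile: 52% into that stretch the energy stands at 27.3 kcal/mol; C11-C2 is 2.28 Å long (bond order 0.31), O9-C7 is 2.20 Å long (0.26). For the climb the calculation gives a barrier of 27.3 kcal/mol in electronic energy above the minimum at the reactant end of the path at B3LYP-D3(BJ)/def2-SVP in the gas phase. A second functional on the same geometries yields a barrier of 33.9 kcal/mol in electronic energy above the minimum at the reactant end of the path at ωB97M-V/def2-TZVP//B3LYP-D3(BJ)/def2-SVP in the gas phase.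

What became of the forecast? As to the height, the blind forecast of 36.0 kcal/mol for the barrier in electronic energy above the minimum at the reactant end of the path at B3LYP-D3(BJ)/def2-SVP in the gas phase came out 8.7 kcal/mol too high. The blind forecast that the path would run in one stage holds: the path has a single stage. On the sequence of the two bonds: the forecast that O9-C7 would change before C11-C2 along the path holds: along the path C11-C2 lags behind O9-C7. Regarding the place of the transition state, the forecast that the transition state would be late does not hold: judged by how far the bond changes have come, the transition state is central.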